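`CS(=O)(=O)/[CH:5]=[CH:1]/[CH:8]=[CH2:3].C/[CH:9]=[CH:2]\[N+](=O)[O-]`

Two bonds have to be made, C3-C2 and C5-C9, and none is drawn as breaking outright: `CS(=O)(=O)/[CH:5]=[CH:1]/[CH:8]=[CH2:3].C/[CH:9]=[CH:2]\[N+](=O)[O-]>>CS(=O)(=O)[C@H:5]1[CH:1]=[CH:8][CH2:3][C@@H:2]([N+](=O)[O-])[C@H:9]1C`. Along the chain of the first molecule, C3-C8 drops to a single bond, C1-C5 drops to a single bond, and C8-C1 rises to a double bond. In the second molecule, C2-C9 drops to a single bond. C5 carries the methylsulfonyl group, C2 the nitro group and C9 a methyl group. C3, C2, C9, C5, C1 and C8 then make up the six-membered ring of the product. The step drawn here, read from left to right, is a Diels-Alder reaction. The saddle point in question is the endo one, with the nitro group as the reference group.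

How high is the barrier? A sceptic asks what has to be fixed before that question has an answer. Which kind of energy is meant, from which zero is it counted, at which level, and in which medium? For this text, energies are given in electronic energy at ωB97M-V/def2-TZVP//B3LYP-D3(BJ)/def2-SVP in the gas phase and a barrier is counted from the separated molecules, unless something else is named. On that footing, the calculation gives a 17.4 kcal/mol barrier at ωB97M-V/def2-TZVP//B3LYP-D3(BJ)/def2-SVP in the gas phase, in electronic energy, above the separated molecules.

Is bare electronic energy enough? Zero-point energy is the vibrational energy that a molecule keeps even in its lowest state. With that term included, the climb comes out as a 19.6 kcal/mol barrier at ωB97M-V/def2-TZVP//B3LYP-D3(BJ)/def2-SVP in the gas phase, in electronic energy with zero-point energy, above the separated molecules. What of thermal terms? Enthalpy brings an 18.5 kcal/mol barrier at ωB97M-V/def2-TZVP//B3LYP-D3(BJ)/def2-SVP in the gas phase, in enthalpy, above the separated molecules. Free energy brings a 34.4 kcal/mol barrier at ωB97M-V/def2-TZVP//B3LYP-D3(BJ)/def2-SVP in the gas phase, in free energy (harmonic, 1 atm), above the separated molecules. Does the treatment of the low modes matter? That treatment yields a 34.5 kcal/mol barrier at ωB97M-V/def2-TZVP//B3LYP-D3(BJ)/def2-SVP in the gas phase, in free energy (low modes after Grimme, 1 atm), above the separated molecules. And the standard state? Its change yields a 32.5 kcal/mol barrier at ωB97M-V/def2-TZVP//B3LYP-D3(BJ)/def2-SVP in the gas phase, in free energy (harmonic, 1 M), above the separated molecules. Applying both treatments yields a 32.6 kcal/mol barrier at ωB97M-V/def2-TZVP//B3LYP-D3(BJ)/def2-SVP in the gas phase, in free energy (low modes after Grimme, 1 M), above the separated molecules.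

Now hold the geometries still and ask what the method alone does. Here, one set of structures, the saddle point and the minima on both sides as optimised at B3LYP-D3(BJ)/def2-SVP, gives a barrier in electronic energy above the separated molecules in the gas phase of 8.1 kcal/mol at B3LYP-D3(BJ)/def2-SVP, 10.2 kcal/mol at B3LYP-D3(BJ)/6-31G(d), 12.0 kcal/mol at M06-2X/6-31G(d), 16.9 kcal/mol at ωB97X-D/6-311+G(d,p) and 17.4 kcal/mol at ωB97M-V/def2-TZVP. How far does each method stand from the one that made the geometries? In the first comparison, set against B3LYP-D3(BJ)/def2-SVP, B3LYP-D3(BJ)/6-31G(d)//B3LYP-D3(BJ)/def2-SVP raises the barrier, counted from the separated molecules, by 2.1 kcal/mol; both barriers are in electronic energy in the gas phase. In the second, set against B3LYP-D3(BJ)/def2-SVP, M06-2X/6-31G(d)//B3LYP-D3(BJ)/def2-SVP raises the barrier, counted from the separated molecules, by 3.9 kcal/mol; both barriers are in electronic energy in the gas phase. In the third, set against B3LYP-D3(BJ)/def2-SVP, ωB97X-D/6-311+G(d,p)//B3LYP-D3(BJ)/def2-SVP raises the barrier, counted from the separated molecules, by 8.8 kcal/mol; both barriers are in electronic energy in the gas phase.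

The medium remains to be tested. What happens to the barrier once a continuum surrounds the molecules? With the first model, going from the gas phase to a conductor-like polarizable continuum model of acetonitrile at B3LYP-D3(BJ)/def2-SVP, in electronic energy, raises the barrier, counted from the separated molecules, by 1.1 kcal/mol. With the second, going from the gas phase to the SMD (solvation model based on density) continuum model of acetonitrile at B3LYP-D3(BJ)/def2-SVP, in electronic energy, moves the barrier, counted from the separated molecules, by 0.7 kcal/mol: the two values count as about the same. With the third, going from the gas phase to a conductor-like polarizable continuum model of toluene at B3LYP-D3(BJ)/def2-SVP, in electronic energy, moves the barrier, counted from the separated molecules, by 0.7 kcal/mol: the two values count as about the same. With the fourth, going from the gas phase to the SMD (solvation model based on density) continuum model of toluene at B3LYP-D3(BJ)/def2-SVP, in electronic energy, raises the barrier, counted from the separated molecules, by 1.3 kcal/mol.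

Where does the step lead once the ring has closed? The step has a reaction energy of -42.4 kcal/mol at ωB97M-V/def2-TZVP//B3LYP-D3(BJ)/def2-SVP in the gas phase, in electronic energy, between the minima at the two ends of the path. It also shows a reaction energy of -38.5 kcal/mol at B3LYP-D3(BJ)/def2-SVP in the gas phase, in electronic energy, between the minima at the two ends of the path.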